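The forecaster had the structures, the list of bonds that change, the level and the medium in front of it, and it had no number of the calculation. The step as drawn is `C[CH:9]=[C:5]=[C:6](C)[CH3:1]>>C[C:9]#[C:5][C:6](C)=[CH2:1].[H][H]`. In the reactant, C9 carries H9 and a methyl group, C5 is the central carbon of the allene, and C6 carries a methyl group and the methyl carbon C1, which holds H1. H9-H1 forms, and C1-H1 and C9-H9 break. In the same step C9-C5 rises to a triple bond, C1-C6 rises to a double bond and C6-C5 drops to a single bond. The reacting atoms form a ring of six atoms at the transition state.

The forecaster reasoned that two strong carbon-hydrogen bonds must break in a single event. It reasoned that H9-H1 would be the only bond formed in compensation. The forecaster mistakenly judged that neither hydrogen had an activating group beside it, when in fact H1 is allylic to the C6-C5 double bond. The methyl groups on C9 and C6 were thought to change this picture only a little. The forecaster expected the enyne and dihydrogen to lie above the allene. The forecaster concluded that the barrier would be governed by these costs. Both carbon-hydrogen bonds should be strongly stretched at the saddle point. The forecaster expected C1-H1 to be the longer of the two since its carbon would rehybridize more. The forecaster reasoned that the energy balance and the double cleavage would push the transition state toward the product side. It concluded that the transition state would be late.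

Turning to the calculation, the level is ωB97M-V/def2-TZVP//B3LYP-D3(BJ)/def2-SVP in the gas phase and the energies are given in electronic energy, unless something else is named; a barrier is counted from the minimum at the reactant end of the path. The path has a single stage. For this elimination the calculation gives a barrier in electronic energy above the minimum at the reactant end of the path at ωB97M-V/def2-TZVP//B3LYP-D3(BJ)/def2-SVP in the gas phase that comes to 78.2 kcal/mol. The blind forecast of 75.0 kcal/mol for the barrier in electronic energy above the minimum at the reactant end of the path at ωB97M-V/def2-TZVP//B3LYP-D3(BJ)/def2-SVP in the gas phase came out 3.2 kcal/mol too low. The two ends of the path are set apart by a reaction energy in electronic energy between the minima at the two ends of the path at ωB97M-V/def2-TZVP//B3LYP-D3(BJ)/def2-SVP in the gas phase that comes to 35.0 kcal/mol. The saddle point itself has a single imaginary frequency of 1284i cm-1.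

The geometry can now be taken one bond at a time. On the methyl side the optimised structures have C1-H1 at 1.10 Å at the reactant end of the path and C1-H1 at 1.60 Å at the transition state. The forecast of 1.50 Å for C1-H1 came out 0.10 Å too short, which counts as a hit. On the allenic side they have C9-H9 at 1.10 Å at the reactant end of the path and C9-H9 at 1.52 Å at the transition state. The forecast of 1.42 Å for C9-H9 came out 0.10 Å too short, which counts as a hit. Set side by side, C1-H1 at the transition state, 1.60 Å, is longer than C9-H9, 1.52 Å. The new bond between the two hydrogens appears with H9-H1 at 0.98 Å at the transition state, next to H9-H1 at 0.76 Å at the product end of the path.

For the electronic side of the picture, charges are IAO charges and bond orders are Wiberg bond orders in the IAO basis, at B3LYP-D3(BJ)/def2-SVP. The carbon chain of the saddle point shows a bond order of 2.31 for C9-C5 at the transition state, a bond order of 1.44 for C1-C6 and a bond order of 1.40 for C6-C5. Among the bonds to hydrogen, the bond order of C1-H1 at the transition state, 0.38, and that of C9-H9, 0.38, are about the same, and the new bond has a bond order of 0.51 for H9-H1 at the transition state. The departing hydrogen H1 carries 0.13 e on H1 at the reactant end of the path and 0.02 e on H1 at the transition state. Its partner H9 carries 0.14 e on H9 at the reactant end of the path and 0.01 e on H9 at the transition state.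

How far has each bond come? C1-H1 has made 61% of its change in bond order, and C9-H9 has made 59% of its change in bond order. C1-H1 and C9-H9 are about equally far along at the transition state, and along the path C1-H1 and C9-H9 change together. H9-H1 has made 52% of its change in bond order at the transition state. The three forming and breaking bonds have made 57% of their change in bond order on average. The blind forecast that the transition state would be late does not hold: the saddle point is central.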